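The forecaster thought first of the two ends of the step. I start there too. Here they are: `C[S@@:1](=O)[O:7][CH2:9][C:5]#[C:8]c1ccc(Cl)cc1>>C[S@@:1](=O)(=[O:7])[C:8](c1ccc(Cl)cc1)=[C:5]=[CH2:9]`.

As drawn, from left to right, this step is a [2,3] rearrangement of a propargyl sulfinate to an allenyl sulfone.

I read the left side. S1 bears a methyl group, an oxygen drawn double, and O7. O7 is joined to the methylene carbon C9. C9 is joined to C5. C5 and C8 share the triple bond, and C8 carries the chlorophenyl ring. Now the right side. C8 is bonded to S1, O7 is drawn double to sulfur, and C8, C5 and C9 make up the allene. So C8-S1 forms and C9-O7 breaks. That much I can commit to from the drawing alone.

The forecaster pictured a cyclic array of S1, O7, C9, C5 and C8. It reasoned that sulfur would reach toward C8 through its lone pair while C9-O7 loosened. The forecaster argued that no charges would need to separate. It expected the main cost to be the bending of the alkyne and the stretching of C9-O7. The barrier should then be within reach of gentle heating. The forecaster expected a strongly downhill step, since sulfur would become a stabilised sulfone centre. C8-S1 should still be long at the transition state, well beyond its final length. C9-O7 should be stretched only modestly past its reactant value. The forecaster concluded from those two lengths and the downhill step that the transition state would be early.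

Now I turn to the calculation. I take the energy of the step up front, and I fix the convention for it. Energies are given in electronic energy at ωB97M-V/def2-TZVP//B3LYP-D3(BJ)/def2-SVP in the gas phase, unless something else is named, and a barrier is counted from the reactant at its lowest located minimum.

Between the two ends of the step lies a -10.8 kcal/mol reaction energy in electronic energy between the separate, relaxed molecules of the two sides at ωB97M-V/def2-TZVP//B3LYP-D3(BJ)/def2-SVP in the gas phase. How high is the pass? The calculation gives a 28.5 kcal/mol barrier in electronic energy above the reactant at its lowest located minimum at ωB97M-V/def2-TZVP//B3LYP-D3(BJ)/def2-SVP in the gas phase. The blind forecast of 26.0 kcal/mol for the barrier in electronic energy above the reactant at its lowest located minimum at ωB97M-V/def2-TZVP//B3LYP-D3(BJ)/def2-SVP in the gas phase was 2.5 kcal/mol too low.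

Next I check the saddle point itself. It has a single imaginary frequency of 181i cm-1.

I go to the new bond. The optimised product holds a C8-S1 distance of 1.83 Å at the product end of the path. The saddle point has a C8-S1 distance of 1.96 Å at the transition state. The forecast of 2.40 Å for C8-S1 was 0.44 Å too long.

Then the bond that breaks. The path starts from a C9-O7 distance of 1.43 Å at the reactant end of the path. The saddle point has a C9-O7 distance of 1.61 Å at the transition state. The forecast of 2.05 Å for C9-O7 was 0.44 Å too long.

Lengths alone leave me short of a measure of progress, so I fix one. The bond orders are of Wiberg's kind, in the IAO basis and the charges are IAO charges, at B3LYP-D3(BJ)/def2-SVP.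

The saddle point carries C8-S1 with a bond order of 0.59 at the transition state and C9-O7 with a bond order of 0.69. Around the ring I also read C5-C9 with a bond order of 1.23, O7-S1 with a bond order of 0.88 and C8-C5 with a bond order of 1.98.

What about the charges? On sulfur I find 1.24 e on S1 at the reactant end of the path and then 1.66 e on S1 at the transition state. At the carbon end of the new bond I find -0.02 e on C8 at the reactant end of the path and then -0.19 e on C8 at the transition state.

What moves in the imaginary mode? Of the stretching of the two forming and breaking bonds in the imaginary mode, C9-O7 makes up 73%.

And the course of the path? Along the path the bonds change in one stage. C8-S1 is further along than C9-O7 at the transition state. C8-S1 has made 83% of its change in bond order at the transition state. C9-O7 has made 26% of its change in bond order. The two forming and breaking bonds have made 54% of their change in bond order on average.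

Where on the path does the saddle point sit? The blind forecast that the transition state would be early does not hold: the transition state is central.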